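`F[C:6]([CH:8]=[CH2:5])=[CH2:7].CNC(=O)[CH:3]=[CH2:1]`

The question is what exchanging fluorine for chlorine on C6 of the diene does to the barrier of this cycloaddition and to its transition state. The amide group sits on C3, one of the two carbons of the dienophile's double bond. The halogen sits on C6, which forms no new bond and stands next to C7, one end of the diene. In the fluoro member the diene is `[CH2:5]=[CH:8][C:6](=[CH2:7])F`, in the chloro member it is `[CH2:5]=[CH:8][C:6](=[CH2:7])Cl`, and the partner in both is `[CH2:1]=[CH:3]C(=O)NC`. Read off the drawings, C5-C1 and C7-C3 are the two bonds that form, and a six-membered ring closes. C1-C3, C5-C8 and C6-C7 each drop to a single bond, and C8-C6 rises to a double bond. Both members are taken on the exo path, where the amide carbonyl is s-cis to the C1-C3 double bond and the reacting atoms form a ring of six atoms.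

The forecaster reasoned that only the identity of the halogen should matter. It reasoned that both halogens would pull density through the bonds and give some back through the pi system. The forecaster thought that fluorine would pull hardest and give back too little, and it expected the occupied frontier orbital of the diene to lie lower, making the diene a poorer partner for the dienophile. The forecaster thought that the less electronegative and more polarizable chlorine would depress that orbital less. The forecaster argued that the halogen would act one atom away from the reacting ends, and it expected an influence that is passed on and not direct. The forecaster concluded that the chloro member would have the lower barrier, and it expected that passed-on influence to keep the gap within bounds.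

Unless something else is named, an energy here is an electronic energy at ωB97M-V/def2-TZVP on geometries from B3LYP-D3(BJ)/def2-SVP in the gas phase, and a barrier is counted from the separated molecules. The blind forecast that the chloro member would have the lower barrier holds: the barrier in electronic energy above the separated molecules at ωB97M-V/def2-TZVP//B3LYP-D3(BJ)/def2-SVP in the gas phase for the chloro member, 17.0 kcal/mol, is lower than that for the fluoro member, 18.4 kcal/mol. For the size of the gap, the blind forecast of 1.2 kcal/mol for the gap by which the chloro member would lie below the other, both barriers taken in electronic energy above the separated molecules at ωB97M-V/def2-TZVP//B3LYP-D3(BJ)/def2-SVP in the gas phase, came out 0.2 kcal/mol too small, which counts as a hit. Side by side, the barrier in electronic energy above the separated molecules at ωB97M-V/def2-TZVP//B3LYP-D3(BJ)/def2-SVP in the gas phase of the chloro member lies 1.4 kcal/mol below that of the fluoro member.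

Each member's transition state comes next. The bond orders are of Wiberg's kind, in the IAO basis and the charges are IAO charges, at B3LYP-D3(BJ)/def2-SVP. The halogen stands next to C7. The bond to ask about next is C7-C3, the new bond at that carbon. The two members are about the same in the C7-C3 distance, the charge on C5, the charge on C1 and the charge on C3, all at the transition state. The other new bond is C5-C1, and C5 is joined to C6 through C8. Inside the fluoro member, C7-C3 at the transition state of the fluoro member, 2.42 Å, is longer than C5-C1, 2.10 Å. Inside the chloro member, C7-C3 at the transition state of the chloro member, 2.39 Å, is longer than C5-C1, 2.14 Å. Across the pair, C5-C1 at the transition state of the chloro member, 2.14 Å, is longer than that bond at the transition state of the fluoro member, 2.10 Å. As for the position on the path, the transition state is early in both members. At C7, the neighbour of the halogen, the charge on C7 at the transition state of the fluoro member, -0.31 e, is more negative than that at the transition state of the chloro member, -0.28 e.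

The step ends in `CNC(=O)[C@H]1CCC=C(F)C1` and `CNC(=O)[C@H]1CCC=C(Cl)C1`, and the reaction energy in electronic energy between the separate, relaxed molecules of the two sides at ωB97M-V/def2-TZVP//B3LYP-D3(BJ)/def2-SVP in the gas phase for the fluoro member, -47.3 kcal/mol, and that for the chloro member, -48.3 kcal/mol, are about the same. A second pair of barriers comes from the method of the geometries themselves: the barrier in electronic energy above the separated molecules at B3LYP-D3(BJ)/def2-SVP in the gas phase for the fluoro member, 11.9 kcal/mol, is higher than that for the chloro member, 10.7 kcal/mol.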